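On seeing `C=[CH:7]/[CH:1]=[CH:6]\[NH2:5]`, the forecaster pictured two hydrogens that would leave in one cyclic event. H7 sits on C7, H5 sits on N5, and between these two heavy atoms lie C1 and C6. The products as drawn are `[H][H]` and `[H]/[N:5]=[CH:6]/[CH:1]=[C:7]=C`.

What must change? C7-H7 breaks, N5-H5 breaks, and H5-H7 forms. In the drawn structures C1-C7 rises to a double bond, C6-C1 drops to a single bond, and N5-C6 rises to a double bond. The atoms C7, C1, C6, N5, H5 and H7 make up a ring of six atoms at the transition state.

How high should the barrier be? The forecaster reasoned that both breaking bonds would be strong, one vinylic and one on an amine nitrogen. It reasoned that the carbon chain of the product would be costly to build, and that this cost would be carried into the barrier. The forecaster judged cyclic losses of dihydrogen of this kind to be among the most costly pericyclic processes.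

Where on the path should the saddle point lie? The forecaster expected a late transition state, since the new bond between the hydrogens would have to be largely made before the two strong bonds could let go.

How long should the breaking bonds be there? The forecaster expected both to be stretched beyond their resting lengths. It reasoned that the hydrogen on carbon would be the harder one to remove, and that the bond at C7 should be the more stretched of the two.

Now the optimised structures. The carbon end comes up for inspection at the start of the path, where the minimum has C7-H7 at 1.10 Å at the reactant end of the path. The saddle point shows C7-H7 at 1.71 Å at the transition state. For this length, the forecast of 1.48 Å for C7-H7 came out 0.23 Å too short.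

The nitrogen end is the next question. The minimum has N5-H5 at 1.01 Å at the reactant end of the path, and the saddle point has N5-H5 at 1.52 Å at the transition state. The forecast of 1.38 Å for N5-H5 came out 0.14 Å too short, which counts as a hit.

What of the two hydrogens themselves? In the saddle-point structure one finds H5-H7 at 0.91 Å, to be set beside H5-H7 at 0.77 Å at the product end of the path. The vibrational analysis yields a single imaginary frequency of 1107i cm-1.

How are the breaking bonds related along the path? A word on terms is needed here: by bond order is meant the Wiberg bond order in the IAO basis, by charge the IAO charge, at B3LYP-D3(BJ)/def2-SVP. In the calculation the path has a single stage, and along the path C7-H7 and N5-H5 change together. At the saddle point the bond order of C7-H7 at the transition state, 0.26, and that of N5-H5, 0.31, are about the same.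

How far have the bonds come? Bond by bond, C7-H7 stands at 73% of its change in bond order at the transition state, and N5-H5 stands at 68% of its change in bond order. For the new bond, H5-H7 stands at 60% of its change in bond order. Across the set, on average the three forming and breaking bonds stand at 67% of their change in bond order. On the place of the saddle point along the path, the blind forecast that the transition state would be late holds: the transition state is late.

The remaining question is the height of the climb. As to conventions, energies are given in electronic energy at M06-2X/def2-TZVP//B3LYP-D3(BJ)/def2-SVP in the gas phase, unless something else is named, and a barrier is counted from the minimum at the reactant end of the path. The products lie at a 48.4 kcal/mol reaction energy in electronic energy between the minima at the two ends of the path at M06-2X/def2-TZVP//B3LYP-D3(BJ)/def2-SVP in the gas phase. For the step itself the calculation gives a barrier in electronic energy above the minimum at the reactant end of the path at M06-2X/def2-TZVP//B3LYP-D3(BJ)/def2-SVP in the gas phase that comes to 75.7 kcal/mol. Against that number, the blind forecast of 75.0 kcal/mol for the barrier in electronic energy above the minimum at the reactant end of the path at M06-2X/def2-TZVP//B3LYP-D3(BJ)/def2-SVP in the gas phase came out 0.7 kcal/mol too low, which counts as a hit.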